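`CC[C:7]#[N+:4][O-:9].O=C1C=C(Br)C(=O)[CH:8]=[CH:2]1`

Two bonds have to be made here, C7-C8 and O9-C2, and none has to be broken outright. The partners are `CC[C:7]#[N+:4][O-:9]`, a chain in which C7, N4 and O9 stand in a row with an ethyl group on C7, and `O=C1C=C(Br)C(=O)[CH:8]=[CH:2]1`, a six-membered ring with two carbonyl groups, a bromine on one of its ring double bonds and plain hydrogens on the other. That unsubstituted double bond is C8-C2, and it is the one that reacts. The product is `CC[C:7]1=[N:4][O:9][C@H:2]2C(=O)C=C(Br)C(=O)[C@@H:8]12`, in which a new five-membered ring is fused to the old one.

Reading the drawings through, C7-N4 drops to a double bond and C8-C2 drops to a single bond. The atoms C7, N4, O9, C2 and C8 make up the ring of five reacting atoms at the transition state. C8 stands next to the carbonyl group that also neighbours the carbon with the bromine. C2 stands next to the other carbonyl group.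

What is open? How high is the climb? Where along the bond changes does its top lie? How long are the two new bonds there, and how much bonding do they already hold? Does anything interrupt the path between the two ends?

Some conventions have to be settled before any number: by bond order is meant the Wiberg bond order in the IAO basis, by charge the IAO charge. As for the energies, what follows is electronic energy at B3LYP-D3(BJ)/def2-SVP in the gas phase wherever nothing else is named, with each barrier counted from the complex of the two partners.

On the question of interruptions, the path has a single stage. That leaves one summit to find, and the transition state lies at 42% of the stretch of the path in which the bonds change. The things to look at in the molecule there are the two gaps, from C7 across to C8 and from O9 across to C2, along with the energy: at 42% of the stretch of the path in which the bonds change the electronic energy at B3LYP-D3(BJ)/def2-SVP in the gas phase is 13.6 kcal/mol above the complex of the two partners, with C7-C8 at 2.14 Å (bond order 0.33), O9-C2 at 2.20 Å (0.27). On the placing of that summit, judged by how far the bond changes have come, the transition state is early.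

This point is the top of the path, and the calculation gives a barrier in electronic energy above the complex of the two partners at B3LYP-D3(BJ)/def2-SVP in the gas phase that comes to 13.6 kcal/mol. Taking the same geometries to the second method yields a barrier in electronic energy above the complex of the two partners at ωB97M-V/def2-TZVP//B3LYP-D3(BJ)/def2-SVP in the gas phase that comes to 15.5 kcal/mol.

How do the two new bonds progress from here? For the carbon-carbon bond, C7-C8 reaches half of its change at 52% of the stretch of the path in which the bonds change. For the oxygen-carbon bond, O9-C2 reaches half of its change at 60% of that stretch.

What remains is the product end of the stretch. The same two distances are the ones to watch, now inside a five-membered ring that is all but closed, and the energy shows what the ring closure gives back: at 97% of the stretch of the path in which the bonds change the electronic energy at B3LYP-D3(BJ)/def2-SVP in the gas phase is 16.5 kcal/mol below the complex of the two partners, with C7-C8 at 1.57 Å (bond order 0.91), O9-C2 at 1.61 Å (0.82).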